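`CO[C:7]1=[N:6][C@H:3](C2CC2)[CH2:5]1`

The bonds to look at are C5-C3, C5-C7, N6-C3 and C7-N6 in `CO[C:7]1=[N:6][C@H:3](C2CC2)[CH2:5]1>>CO[C:7](/[N:6]=[CH:3]/C1CC1)=[CH2:5]`. The reactant has a four-membered ring. A methoxy group stands on C7 and a cyclopropyl group on C3. C5-C3 breaks, and that opens the ring. C5-C7 rises to a double bond and N6-C3 rises to a double bond, while C7-N6 drops to a single bond. As drawn, from left to right, this step is a four-electron ring opening of a 1-azetine.

A chemist holding this ring in hand wants some plain answers. How high is the barrier to this opening? Does the product side lie below or above the reactant side? And how far do those two numbers differ from one level to another? The saddle point and the minima on both sides were optimised at B3LYP-D3(BJ)/def2-SVP, and each other level named below is a single point on those structures. The level is B3LYP-D3(BJ)/def2-SVP in the gas phase and the energies are given in electronic energy, unless something else is named; a barrier is counted from the reactant at its lowest located minimum.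

Start at the level where the structures were found, where the calculation gives a barrier in electronic energy above the reactant at its lowest located minimum at B3LYP-D3(BJ)/def2-SVP in the gas phase that comes to 33.1 kcal/mol. The overall change comes out as a -2.3 kcal/mol reaction energy in electronic energy between the separate, relaxed molecules of the two sides at B3LYP-D3(BJ)/def2-SVP in the gas phase.

On the same structures the next level returns a barrier in electronic energy above the reactant at its lowest located minimum at B3LYP/def2-SVP//B3LYP-D3(BJ)/def2-SVP in the gas phase that comes to 32.4 kcal/mol. For the two sides of the step it has a -3.2 kcal/mol reaction energy in electronic energy between the separate, relaxed molecules of the two sides at B3LYP/def2-SVP//B3LYP-D3(BJ)/def2-SVP in the gas phase. As for the shift, in electronic energy in the gas phase, the change from B3LYP-D3(BJ)/def2-SVP to B3LYP/def2-SVP//B3LYP-D3(BJ)/def2-SVP moves the barrier, counted from the reactant at its lowest located minimum, by 0.6 kcal/mol, which counts as about the same.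

With a different name on the same structures, the ring opening faces a barrier in electronic energy above the reactant at its lowest located minimum at PBE0-D3(BJ)/def2-SVP//B3LYP-D3(BJ)/def2-SVP in the gas phase that comes to 36.7 kcal/mol. The overall change stands at a 3.5 kcal/mol reaction energy in electronic energy between the separate, relaxed molecules of the two sides at PBE0-D3(BJ)/def2-SVP//B3LYP-D3(BJ)/def2-SVP in the gas phase. In electronic energy in the gas phase, the change from B3LYP-D3(BJ)/def2-SVP to PBE0-D3(BJ)/def2-SVP//B3LYP-D3(BJ)/def2-SVP raises the barrier, counted from the reactant at its lowest located minimum, by 3.6 kcal/mol.

With its second basis set, the same name gives the opening of the ring a barrier in electronic energy above the reactant at its lowest located minimum at PBE0-D3(BJ)/def2-TZVP//B3LYP-D3(BJ)/def2-SVP in the gas phase that comes to 34.7 kcal/mol. Between reactant and product the calculation has a 2.3 kcal/mol reaction energy in electronic energy between the separate, relaxed molecules of the two sides at PBE0-D3(BJ)/def2-TZVP//B3LYP-D3(BJ)/def2-SVP in the gas phase. In electronic energy in the gas phase, the change from B3LYP-D3(BJ)/def2-SVP to PBE0-D3(BJ)/def2-TZVP//B3LYP-D3(BJ)/def2-SVP raises the barrier, counted from the reactant at its lowest located minimum, by 1.7 kcal/mol.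

For the same saddle point, another name with that basis set yields a barrier in electronic energy above the reactant at its lowest located minimum at M06-2X/def2-TZVP//B3LYP-D3(BJ)/def2-SVP in the gas phase that comes to 36.2 kcal/mol. The two sides of the step stand apart by a 0.6 kcal/mol reaction energy in electronic energy between the separate, relaxed molecules of the two sides at M06-2X/def2-TZVP//B3LYP-D3(BJ)/def2-SVP in the gas phase. Once again the shift has its own line: in electronic energy in the gas phase, the change from B3LYP-D3(BJ)/def2-SVP to M06-2X/def2-TZVP//B3LYP-D3(BJ)/def2-SVP raises the barrier, counted from the reactant at its lowest located minimum, by 3.1 kcal/mol.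

The last name on the round gives the ring opening a barrier in electronic energy above the reactant at its lowest located minimum at ωB97X-D/def2-SVP//B3LYP-D3(BJ)/def2-SVP in the gas phase that comes to 39.0 kcal/mol. For the overall change the calculation reports a 4.5 kcal/mol reaction energy in electronic energy between the separate, relaxed molecules of the two sides at ωB97X-D/def2-SVP//B3LYP-D3(BJ)/def2-SVP in the gas phase. In electronic energy in the gas phase, the change from B3LYP-D3(BJ)/def2-SVP to ωB97X-D/def2-SVP//B3LYP-D3(BJ)/def2-SVP raises the barrier, counted from the reactant at its lowest located minimum, by 5.9 kcal/mol.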